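`COC(=O)[C:7](C#N)=[N+:5]=[N-:6].CCS(=O)(=O)[C:1]#[N:2]`

The bonds to make are C7-C1 and N6-N2, the bonds to take down in order are C7-N5 and C1-N2, and you can read all four from the reaction as drawn: `COC(=O)[C:7](C#N)=[N+:5]=[N-:6].CCS(=O)(=O)[C:1]#[N:2]>>CCS(=O)(=O)[C:1]1=[N:2][N:6]=[N:5][C@@:7]1(C#N)C(=O)OC`. As drawn, from left to right, this step is a 1,3-dipolar cycloaddition of a diazo compound to a nitrile.

Take the diazo compound, `COC(=O)[C:7](C#N)=[N+:5]=[N-:6]`. Its carbon, C7, carries a cyano group and a methyl ester group, and it is doubly bonded to N5. N5 bears a formal positive charge and is doubly bonded to the terminal N6, which bears a formal negative charge.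

Now the nitrile, `CCS(=O)(=O)[C:1]#[N:2]`. What sits on its carbon? C1 carries an ethylsulfonyl group, attached through sulfur, and it is triply bonded to N2, a terminal atom. The sulfur bears two oxygens and the ethyl group.

Which ends meet? The diazo carbon C7 meets the nitrile carbon C1, and the terminal nitrogen N6 meets the terminal nitrogen N2. C7-C1 forms and N6-N2 forms. C7-N5 drops to a single bond and C1-N2 drops to a double bond. N5 and N6 are drawn with a double bond on both sides of the arrow, and their formal charges are gone in the product.

What is new in the product, `CCS(=O)(=O)[C:1]1=[N:2][N:6]=[N:5][C@@:7]1(C#N)C(=O)OC`? It has a ring of five atoms, three of them nitrogen, closed by the two new bonds. C7 now bears four single bonds, to the ester carbon, the cyano carbon, C1 and N5, and it is a stereocentre, drawn with one configuration. C1 keeps the ethylsulfonyl group and now bears C7 and a double bond to N2.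

Gas phase, electronic energies, barriers from the separated molecules; the geometries come from B3LYP-D3(BJ)/def2-SVP. From B3LYP-D3(BJ)/def2-SVP to B3LYP-D3(BJ)/def2-TZVP this step's barrier goes from 11.6 kcal/mol to 19.1 kcal/mol: by +7.5 kcal/mol. For that change the class's median is +3.2 kcal/mol over 47 steps computed alike; eight of ten lie between +2.3 kcal/mol and +7.0 kcal/mol; this step lies over the upper end of that span. Add the class's median to a barrier at B3LYP-D3(BJ)/def2-SVP: in eight of ten or more of these steps the sum lay within 3.8 kcal/mol of the barrier at B3LYP-D3(BJ)/def2-TZVP; on a next step of the class allow for as much. On this step itself 11.6 kcal/mol with the median added gives 14.8 kcal/mol, 4.3 kcal/mol from the 19.1 kcal/mol at B3LYP-D3(BJ)/def2-TZVP: outside that allowance; with nothing added the two barriers lie 7.5 kcal/mol apart; this step is one of the 47 steps counted.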